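`C1CCN(C1)C(=O)[C:3]([N:1]1[CH2:7][CH2:5][N:4]([CH2:6][CH2:2]1)S(c1ccc(cc1)C(C)(C)C)(=O)=O)(C)C`

The moving part is the ring C6-C2-N1-C7-C5-N4, and we draw the whole molecule around it: `C1CCN(C1)C(=O)[C:3]([N:1]1[CH2:7][CH2:5][N:4]([CH2:6][CH2:2]1)S(c1ccc(cc1)C(C)(C)C)(=O)=O)(C)C`. The motion is a piperazine ring passing out of its chair. We read the substituents off the board: N4 carries a sulfonyl group, and that sulfur holds a benzene ring with a tert-butyl group at the para position. N1 carries C3, a fully substituted carbon with two methyl groups and a carbonyl, and the amide nitrogen on that carbonyl sits in a pyrrolidine ring. The neural network potential OrbMol v2 gave energies and geometries. The methylene carbons C2, C6, C5 and C7 link the two ring nitrogens in pairs. C3 on N1 is equatorial in the starting chair.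

The forecaster saw only the drawing and the motion. Leaving the chair forced torsions around the ring towards eclipsing, and the forecaster took the familiar cost for a ring of this kind as the baseline. N4, partly flattened by its sulfonyl group and with softer torsions about nitrogen, seemed tolerant of torsional change and likely to trim both the barrier and the penalty of the twist form, while the aryl tail was left to follow. N1 looked the more demanding centre, as the methyls and amide arm on C3 crowded C2 and C7 and carried some strain into the start. A twist could relieve part of that by splaying the substituent outward, whereas the flagpole-like geometry of a true boat would penalise it, and so the forecaster settled on a twist form that kept C3 pseudo-equatorial, with N1 perhaps flattening somewhat. The amide and pyrrolidine were expected to rotate only slightly. The forecaster therefore looked for a barrier a little below that of cyclohexane and a twist form some way above the chair.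

Now we open the calculation. The potential approximates ωB97M-V/def2-TZVPD. From the chair the ring goes over to a boat-like form. What does leaving the chair cost? Gas-phase electronic energy is meant, measured from the first minimum. The path crosses a saddle point 7.4 kcal/mol above the start. The path was traced from a single initial conformer. For the barrier the guess stood at 9.0 kcal/mol, 1.6 kcal/mol too high. Now we step down the far side of the saddle. The second minimum sits 3.2 kcal/mol above the first. The guess of 4.5 kcal/mol for the end minus the start proved 1.3 kcal/mol too high. We also read 4.2 kcal/mol for the reverse step. On the board we follow the ring itself. The ring's puckering amplitude moves from 0.58 Å through 0.61 Å in the transition structure to 0.71 Å. Then we take the second geometric coordinate. The sum of the three bond angles at N1 goes from about 340° in the chair to 336° in the transition structure and to about 340° in the boat-like form. We end our path at this second minimum. The opposite chair lies beyond this step and was left out.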